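Two partners stand on the drawing: `C=C/[CH:3]=[N+:1](/C)[O-:9].COC[C:5]#[N:6]>>C=C[C@@H:3]1[N:1](C)[O:9][C:5](COC)=[N:6]1`. In the first, C3 carries a hydrogen and a vinyl group and is double-bonded to N1. N1 carries a methyl group and the oxygen O9, with a formal positive charge on N1 and a formal negative charge on O9. In the second partner, C5 carries a methoxymethyl group and is triple-bonded to N6, and N6 carries nothing else.

The step drawn here, read from left to right, is a 1,3-dipolar cycloaddition of a nitrone to a nitrile.

Reading across the arrow, two bonds form: C3-N6 and O9-C5. C3-N1 drops to a single bond. N6-C5 is drawn triple on the left and double on the right, and N1-O9 is drawn single on both sides. The vinyl group stays on C3, the methyl group stays on N1 and the methoxymethyl group stays on C5. C3 ends up with four different neighbours: hydrogen, the vinyl group, N1 and N6. The product as drawn holds a ring of five atoms.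

Two things stay open on the drawing: how high the barrier is, and where its top lies on the way across. Barriers are counted from the complex of the two partners; unless something else is named they are given in electronic energy, in the gas phase, at B3LYP-D3(BJ)/def2-SVP. Also, by bond order is meant the Wiberg bond order in the IAO basis.

Follow the atoms from the side of the two partners. Take C3 with N6 and O9 with C5: at 25% of the stretch of the path in which the bonds change the electronic energy at B3LYP-D3(BJ)/def2-SVP in the gas phase is 13.3 kcal/mol above the complex of the two partners, with C3-N6 at 2.40 Å (bond order 0.10), O9-C5 at 2.14 Å (0.17).

Where does the transition state lie? The transition state lies at 54% of the stretch of the path in which the bonds change.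

How high is it? The calculation finds a 21.3 kcal/mol barrier in electronic energy above the complex of the two partners at B3LYP-D3(BJ)/def2-SVP in the gas phase. Beside it stands a 21.6 kcal/mol barrier in electronic energy above the complex of the two partners at ωB97M-V/def2-TZVP//B3LYP-D3(BJ)/def2-SVP in the gas phase.

How far have the bond changes come there? Judged by how far the bond changes have come at the transition state, 42% on average (under 40% early, over 60% late), the transition state is central; the per cent of the stretch says where it lies on the way, which is another measure.

The path has a single stage.

Back to C3 with N6 and O9 with C5 for one more look: at 73% of the stretch of the path in which the bonds change the electronic energy at B3LYP-D3(BJ)/def2-SVP in the gas phase is 14.4 kcal/mol above the complex of the two partners, with C3-N6 at 1.87 Å (bond order 0.65), O9-C5 at 1.57 Å (0.78).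

At 73% of that stretch the path is not yet at its end: the energy there lies 23.7 kcal/mol above the minimum at the product end of the path. For the step as drawn, the calculation has a -9.3 kcal/mol reaction energy in electronic energy between the minima at the two ends of the path at B3LYP-D3(BJ)/def2-SVP in the gas phase.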